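Start with what sits at the reacting atoms, straight off the drawing: `C[Si](C)(C)[C:4]#[N+:3][O-:2].C1[CH:9]=[CH:1]1>>C[Si](C)(C)[C:4]1=[N:3][O:2][C@@H:1]2C[C@H:9]12`. As drawn, from left to right, this step is a 1,3-dipolar cycloaddition of a nitrile oxide to an alkene. On the left stand two molecules. The nitrile oxide `C[Si](C)(C)[C:4]#[N+:3][O-:2]` has a chain of three labelled atoms, C4, N3 and O2, with C4 triple-bonded to N3, a formal plus charge on N3 and a formal minus charge on O2. A trimethylsilyl group sits on C4, its silicon bonded directly to that carbon, and O2 has N3 as its one partner. The alkene `[CH:1]1=[CH:9]C1` is cyclopropene, a three-membered carbon ring: C1 and C9 are joined by the double bond, each bears one hydrogen, and the third ring member is an unlabelled methylene carbon bonded to both. On the right stands one molecule, `C[Si](C)(C)[C:4]1=[N:3][O:2][C@@H:1]2C[C@H:9]12`, with no formal charges. C4-C9 forms, joining the silicon-bearing carbon to one alkene carbon, and O2-C1 forms, joining the oxygen to the other. C9-C1 drops to a single bond. C4-N3, triple on the left, drops to a double bond. The new ring has five atoms, C4, N3, O2, C1 and C9, and it is fused to the three-membered ring along C9-C1. In the product, C1 and C9 are drawn as stereocentres, each bearing one hydrogen. Electronic energies in the gas phase are used throughout; each reaction energy is taken between the separate, relaxed molecules of the two sides; one set of geometries, optimised at B3LYP-D3(BJ)/def2-SVP, serves both levels. This step's reaction energy is -55.6 kcal/mol at M06-2X/def2-TZVP and -59.8 kcal/mol at ωB97M-V/def2-TZVP, a shift of -4.2 kcal/mol. For this class (1,539 counted steps), the shift has a median of -4.3 kcal/mol, eight of ten from -5.1 kcal/mol to -3.3 kcal/mol; this step, one of those counted, lies inside that span. On a further step of the class, take 4.3 kcal/mol off the value at M06-2X/def2-TZVP, and the result estimates that step's reaction energy at ωB97M-V/def2-TZVP, usually to within 1.0 kcal/mol, as far as that span reaches from the median; such a margin covers the move from one level to the other and says nothing of the error left at the second. For this step the rule yields -55.6 kcal/mol less 4.3 kcal/mol, that is -59.9 kcal/mol; the calculation at ωB97M-V/def2-TZVP has -59.8 kcal/mol; the two values lie 0.1 kcal/mol apart, inside the margin.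

How often such an estimate holds was counted on some computed cases of the class; for further cases it may hold less often.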